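Student: How high is the barrier for passing a methyl group from one carbon to another in this molecule, and what does the transition state look like?

A good way to answer is to follow somebody who had to guess, and then to set the calculation beside the guess. What the forecaster could see were the two drawn structures, the list of bonds that change, and the method to be used. What it could not see was any energy, any length or any bond order.

The structures are these. The reactant is `CC(C)(N[C:4](C)([OH:1])[CH3:9])[CH:6]=[O:8]` and the product is `CC(C)(N[C:4](C)=[O:1])[CH:6]([OH:8])[CH3:9]`. In the reactant, C4 carries the hydroxyl group made of O1 and H1, the methyl carbon C9, a further methyl group and the nitrogen. Beyond the nitrogen sits a carbon with two methyl groups, and this carbon bears the aldehyde group, C6 and O8. The changes can be read off the two drawings. C4-C9 breaks and C9-C6 forms, which moves the methyl group across. O1-H1 breaks and O8-H1 forms, which moves the proton across. Along with this, C4-O1 rises to a double bond and C6-O8 drops to a single bond. The atoms C4, C9, C6, O8, H1 and O1 close a ring of six.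

Now the reasoning toward the guesses. The forecaster reasoned that the decisive feature would be the nature of the migrating group, a saturated carbon where a hydrogen might otherwise travel. It reasoned that a methyl group has no lone pair to offer, so that it would have to be handed over with both of its partial bonds to carbon long and weak. The forecaster thought that the nitrogen lone pair would help C4 on its way to an amide carbon, and that the proton arriving on O8 would help the aldehyde to accept the methyl group. It expected the cost of moving the methyl carbon to outweigh this help and the driving force alike. For the geometry, the forecaster pictured the methyl carbon roughly midway between C4 and C6, and it expected the proton to stand about midway between the two oxygens. The forecaster judged that making and breaking at C9 would be nearly balanced, and it concluded that the transition state should be central.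

Then the calculation, beginning with the geometry. For the new carbon-carbon contact the optimised saddle point has C9-C6 at 2.22 Å at the transition state, beside C4-C9 at 2.21 Å. The forecast of 2.15 Å for C9-C6 was 0.07 Å too short, which counts as a hit. The proton comes next: the same structure shows O8-H1 at 1.42 Å and O1-H1 at 1.05 Å. As to the distance from proton to aldehyde oxygen, the forecast of 1.20 Å for O8-H1 was 0.22 Å too short.

How far have the bonds come? A convention is needed here: charges are IAO charges and bond orders are Wiberg bond orders in the IAO basis, at B3LYP-D3(BJ)/def2-SVP. On the methyl side, C4-C9 stands at 61% of its change in bond order at the transition state, and C9-C6 stands at 39% of its change in bond order. On the proton side, O1-H1 stands at 26% of its change in bond order, and O8-H1 stands at 24% of its change in bond order. Over the whole set, the four forming and breaking bonds have made 38% of their change in bond order on average. On the place of the saddle point along the path: the blind forecast that the transition state would be central does not hold: this is an early transition state.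

What remains is the height. For the energies, the level is M06-2X/def2-TZVP//B3LYP-D3(BJ)/def2-SVP in the gas phase and the energies are given in electronic energy, unless something else is named; a barrier is counted from the minimum at the reactant end of the path. The two ends of the path are separated by a -23.6 kcal/mol reaction energy in electronic energy between the minima at the two ends of the path at M06-2X/def2-TZVP//B3LYP-D3(BJ)/def2-SVP in the gas phase. For the climb to the saddle point the computation arrives at a barrier in electronic energy above the minimum at the reactant end of the path at M06-2X/def2-TZVP//B3LYP-D3(BJ)/def2-SVP in the gas phase that comes to 60.0 kcal/mol. The blind forecast of 48.0 kcal/mol for the barrier in electronic energy above the minimum at the reactant end of the path at M06-2X/def2-TZVP//B3LYP-D3(BJ)/def2-SVP in the gas phase was 12.0 kcal/mol too low.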